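Structures first: `CC(=O)OC[C:1](=O)[O:4]/[CH:6]=[CH:3]\[CH:5]=[N:9]\C>>CC(=O)OC[C:1](=O)[N:9](C)/[CH:5]=[CH:3]\[CH:6]=[O:4]`. Left side: C1 is a carbonyl carbon that carries an acetoxymethyl group and is bonded to O4, so O4 is an ester oxygen. O4 in turn sits on C6, a vinyl carbon with one hydrogen. C6 is double-bonded to C3, C3 is singly bonded to C5, and C5 is double-bonded to N9, which bears a methyl group. Three carbons, C6, C3 and C5, separate O4 from N9, and the far end of the chain is an imine nitrogen. Right side: C1 sits on N9, which still has its methyl group and is now an amide nitrogen, and O4 is the oxygen of an aldehyde at C6.

As drawn, from left to right, this step is a 1,5-shift of an acyl group from oxygen to nitrogen.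

Bond by bond: N9-C1 forms and O4-C1 breaks. In the chain, C5-C3 rises to a double bond, C6-O4 rises to a double bond, N9-C5 drops to a single bond and C3-C6 drops to a single bond.

Open questions for later me: how high is the saddle point for this move? How much does that number depend on the level used on fixed geometries? And where does the step end, above or below the reactant?

Convention for these notes: barriers are counted from the reactant at its lowest located minimum; unless something else is named they are given in electronic energy, in the gas phase, at ωB97M-V/def2-TZVP//B3LYP-D3(BJ)/def2-SVP. For passing C1 from O4 to N9, the calculation finds a barrier in electronic energy above the reactant at its lowest located minimum at ωB97M-V/def2-TZVP//B3LYP-D3(BJ)/def2-SVP in the gas phase that comes to 14.1 kcal/mol.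

Now hold the geometries fixed and change only the level. With the saddle point and the minima on both sides kept as optimised at B3LYP-D3(BJ)/def2-SVP, the barrier in electronic energy above the reactant at its lowest located minimum in the gas phase comes to 10.6 kcal/mol at B3LYP-D3(BJ)/def2-SVP, 13.5 kcal/mol at ωB97X-D/6-311+G(d,p), 11.5 kcal/mol at ωB97X-D/def2-SVP, 14.9 kcal/mol at ωB97X-D/def2-TZVP and 14.1 kcal/mol at ωB97M-V/def2-TZVP.

What does each level do against the one the geometries came from? Taking the shifts one at a time, in electronic energy in the gas phase, the change from B3LYP-D3(BJ)/def2-SVP to ωB97X-D/def2-SVP//B3LYP-D3(BJ)/def2-SVP moves the barrier, counted from the reactant at its lowest located minimum, by 0.9 kcal/mol, which counts as about the same. Next, in electronic energy in the gas phase, the change from B3LYP-D3(BJ)/def2-SVP to ωB97X-D/6-311+G(d,p)//B3LYP-D3(BJ)/def2-SVP raises the barrier, counted from the reactant at its lowest located minimum, by 2.9 kcal/mol. For the third comparison, in electronic energy in the gas phase, the change from B3LYP-D3(BJ)/def2-SVP to ωB97X-D/def2-TZVP//B3LYP-D3(BJ)/def2-SVP raises the barrier, counted from the reactant at its lowest located minimum, by 4.3 kcal/mol.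

Last question: where the step leads. The step has a reaction energy in electronic energy between the minima at the two ends of the path at B3LYP-D3(BJ)/def2-SVP in the gas phase that comes to -7.0 kcal/mol. The same step shows a reaction energy in electronic energy between the minima at the two ends of the path at ωB97M-V/def2-TZVP//B3LYP-D3(BJ)/def2-SVP in the gas phase that comes to -5.3 kcal/mol.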